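How high is the barrier of this step, when one saddle point can carry so many different numbers?

Let us take that patiently, and start with what the drawing shows: `C/[N:9]=[N+:2](\C)[N-:8]C.Cl[C:6]#[CH:3]>>C[N:9]1[N:2](C)[N:8](C)[C:6](Cl)=[CH:3]1`. On the left, N9, N2 and N8 make a chain of three nitrogens, and each bears one methyl group. N2 has the formal positive charge and N8 the formal negative one. In the alkyne, C6 carries the chlorine and C3 carries a hydrogen.

As drawn, from left to right, this step is a 1,3-dipolar cycloaddition of an azimine to an alkyne.

N9-C3 and N8-C6 form. N9-N2 drops to a single bond, and C3-C6 drops to a double bond. The product has a five-membered ring of N9, N2, N8, C6 and C3.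

The forecaster thought the dipole had a high-lying filled orbital, since its negative charge sat on nitrogen with no delocalizing group. The forecaster judged that the chlorine would lower the empty orbital of the alkyne by induction. The forecaster concluded that the orbital gap should be small and that the barrier should be low. The forecaster expected the whole step to run downhill, because a triple bond should be a weak partner to break. The forecaster assumed that adjacent nitrogen lone pairs would repel one another in the product, and that the dipole would give up its charge delocalization.

For the height of the climb, what follows is electronic energy at ωB97M-V/def2-TZVP on geometries from B3LYP-D3(BJ)/def2-SVP in the gas phase wherever nothing else is named, with each barrier counted from the separated molecules. The calculation arrives at a 24.6 kcal/mol barrier in electronic energy above the separated molecules at ωB97M-V/def2-TZVP//B3LYP-D3(BJ)/def2-SVP in the gas phase. The blind forecast of 12.0 kcal/mol for the barrier in electronic energy above the separated molecules at ωB97M-V/def2-TZVP//B3LYP-D3(BJ)/def2-SVP in the gas phase came out 12.6 kcal/mol too low.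

Now we go through the kinds of energy one at a time. With the zero-point term included, the saddle point stands at a 25.1 kcal/mol barrier in electronic energy with zero-point energy above the separated molecules at ωB97M-V/def2-TZVP//B3LYP-D3(BJ)/def2-SVP in the gas phase. The enthalpy version is a 24.6 kcal/mol barrier in enthalpy above the separated molecules at ωB97M-V/def2-TZVP//B3LYP-D3(BJ)/def2-SVP in the gas phase. Free energy is the next kind, and the harmonic treatment gives a 36.0 kcal/mol barrier in free energy (harmonic, 1 atm) above the separated molecules at ωB97M-V/def2-TZVP//B3LYP-D3(BJ)/def2-SVP in the gas phase. With the low modes after Grimme, the figure is a 36.2 kcal/mol barrier in free energy (low modes after Grimme, 1 atm) above the separated molecules at ωB97M-V/def2-TZVP//B3LYP-D3(BJ)/def2-SVP in the gas phase.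

A standard state is the agreed reference, a fixed pressure for a gas or a fixed concentration for a dissolved species, at which each molecule's free energy is quoted. On the concentration scale, the harmonic treatment has a 34.1 kcal/mol barrier in free energy (harmonic, 1 M) above the separated molecules at ωB97M-V/def2-TZVP//B3LYP-D3(BJ)/def2-SVP in the gas phase. The low modes after Grimme on that scale give a 34.3 kcal/mol barrier in free energy (low modes after Grimme, 1 M) above the separated molecules at ωB97M-V/def2-TZVP//B3LYP-D3(BJ)/def2-SVP in the gas phase.

The method can change too: keeping the structures of the saddle point and of the minima on both sides as B3LYP-D3(BJ)/def2-SVP gave them, the barrier in electronic energy above the separated molecules in the gas phase is 20.3 kcal/mol at B3LYP-D3(BJ)/def2-SVP, 26.6 kcal/mol at B3LYP/6-31G(d), 19.3 kcal/mol at B3LYP-D3(BJ)/6-31G(d), 21.9 kcal/mol at PBE0-D3(BJ)/def2-TZVP and 24.6 kcal/mol at ωB97M-V/def2-TZVP. Pair by pair, going from B3LYP-D3(BJ)/def2-SVP to B3LYP/6-31G(d)//B3LYP-D3(BJ)/def2-SVP, in electronic energy in the gas phase, raises the barrier, counted from the separated molecules, by 6.3 kcal/mol. In the next pair, going from B3LYP-D3(BJ)/def2-SVP to B3LYP-D3(BJ)/6-31G(d)//B3LYP-D3(BJ)/def2-SVP, in electronic energy in the gas phase, moves the barrier, counted from the separated molecules, by 1.0 kcal/mol, which counts as about the same. In the third, going from B3LYP-D3(BJ)/def2-SVP to PBE0-D3(BJ)/def2-TZVP//B3LYP-D3(BJ)/def2-SVP, in electronic energy in the gas phase, raises the barrier, counted from the separated molecules, by 1.6 kcal/mol.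

The continuum media come last. For acetonitrile, going from the gas phase to a conductor-like polarizable continuum model of acetonitrile at B3LYP-D3(BJ)/def2-SVP, in electronic energy, lowers the barrier, counted from the separated molecules, by 1.6 kcal/mol. With the second model of that solvent, going from the gas phase to the SMD (solvation model based on density) continuum model of acetonitrile at B3LYP-D3(BJ)/def2-SVP, in electronic energy, lowers the barrier, counted from the separated molecules, by 3.2 kcal/mol. For toluene, going from the gas phase to a conductor-like polarizable continuum model of toluene at B3LYP-D3(BJ)/def2-SVP, in electronic energy, moves the barrier, counted from the separated molecules, by 0.8 kcal/mol, which counts as about the same. The second model of toluene completes the set: going from the gas phase to the SMD (solvation model based on density) continuum model of toluene at B3LYP-D3(BJ)/def2-SVP, in electronic energy, lowers the barrier, counted from the separated molecules, by 1.6 kcal/mol.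

Now, where does the step lead? The path closes with a reaction energy of -54.8 kcal/mol in electronic energy between the minima at the two ends of the path at ωB97M-V/def2-TZVP//B3LYP-D3(BJ)/def2-SVP in the gas phase. The same two minima also carry a reaction energy of -52.2 kcal/mol in electronic energy between the minima at the two ends of the path at B3LYP-D3(BJ)/def2-SVP in the gas phase. The step also has a reaction energy of -59.2 kcal/mol in electronic energy between the separate, relaxed molecules of the two sides at ωB97M-V/def2-TZVP//B3LYP-D3(BJ)/def2-SVP in the gas phase. The blind forecast of -48.0 kcal/mol for the reaction energy in electronic energy between the separate, relaxed molecules of the two sides at ωB97M-V/def2-TZVP//B3LYP-D3(BJ)/def2-SVP in the gas phase came out 11.2 kcal/mol too high.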